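Look at the step as drawn: `C1CC[CH:4]=[N+:5]([O-:7])C1.c1coc([C:2]#[CH:1])c1>>c1coc([C:2]2=[CH:1][O:7][N:5]3CCCC[C@H:4]32)c1`. What sits on the reacting atoms? Take the six-membered ring. C4 carries one hydrogen and a double bond to N5, and N5 is a ring atom with the formal positive charge, bonded to O7, which has the formal negative charge. Now the partner. Its triple bond joins C1, which carries a hydrogen, to C2, which carries a furan ring through the ring carbon next to the furan oxygen.

Which bonds have to change? Read the product: C4-C2 forms and O7-C1 forms, and a new five-membered ring closes on the old six-membered one. C4-N5 drops to a single bond. C2-C1 is a triple bond on the left and a double bond on the right, with the furan ring still on C2. As drawn, from left to right, this step is a 1,3-dipolar cycloaddition of a nitrone to an alkyne.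

At the saddle point the reacting atoms form a ring of five atoms. That saddle point and the minima on both sides were optimised at B3LYP-D3(BJ)/def2-SVP, and the levels B3LYP-D3(BJ)/def2-TZVP and ωB97X-D/def2-TZVP are single points on those structures. What does each level make of this saddle point? How high is the barrier at each of them?

Unless something else is named, an energy here is an electronic energy at B3LYP-D3(BJ)/def2-SVP in the gas phase and a barrier is counted from the separated molecules. Take the basis set of the same functional to begin with. In the calculation, going from B3LYP-D3(BJ)/def2-SVP to B3LYP-D3(BJ)/def2-TZVP//B3LYP-D3(BJ)/def2-SVP, in electronic energy in the gas phase, raises the barrier, counted from the separated molecules, by 5.5 kcal/mol. Now the other functional, on those same structures: going from B3LYP-D3(BJ)/def2-SVP to ωB97X-D/def2-TZVP//B3LYP-D3(BJ)/def2-SVP, in electronic energy in the gas phase, raises the barrier, counted from the separated molecules, by 7.8 kcal/mol.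

And the barriers themselves? In the calculation, one set of structures, the saddle point and the minima on both sides as optimised at B3LYP-D3(BJ)/def2-SVP, gives a barrier in electronic energy above the separated molecules in the gas phase of 6.4 kcal/mol at B3LYP-D3(BJ)/def2-SVP, 11.9 kcal/mol at B3LYP-D3(BJ)/def2-TZVP and 14.2 kcal/mol at ωB97X-D/def2-TZVP.

What about the whole step, from the two molecules on the left to the product on the right? The calculation arrives at a -51.6 kcal/mol reaction energy at B3LYP-D3(BJ)/def2-SVP in the gas phase, in electronic energy, between the separate, relaxed molecules of the two sides. Next comes a -43.2 kcal/mol reaction energy at B3LYP-D3(BJ)/def2-TZVP//B3LYP-D3(BJ)/def2-SVP in the gas phase, in electronic energy, between the separate, relaxed molecules of the two sides. The third level gives a -49.1 kcal/mol reaction energy at ωB97X-D/def2-TZVP//B3LYP-D3(BJ)/def2-SVP in the gas phase, in electronic energy, between the separate, relaxed molecules of the two sides.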